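Start with what hangs on the reacting atoms. In `Fc1ccc([C:5]#[N+:1][O-:2])cc1` the carbon C5 carries the fluorophenyl ring and is tied to N1, which bears a formal positive charge, and N1 in turn holds O2 with its formal negative charge. In `O=C[C:9](Cl)=[CH2:7]` the alkene carbon C9 carries both a chlorine and the aldehyde group, while C7 is a plain methylene end.

The product `O=C[C@:9]1(Cl)[C:5](c2ccc(F)cc2)=[N:1][O:2][CH2:7]1` shows where these atoms go. C5-C9 forms and O2-C7 forms. C5-N1 drops to a double bond, and C9-C7 drops to a single bond. The outcome is a five-membered heterocycle in which C9 has become a carbon with four different neighbours: chlorine, the aldehyde group, C5 and C7.

At the saddle point the reacting atoms form a ring of five atoms, with the aldehyde's carbonyl group s-cis to the reacting C9-C7 double bond. That saddle point, and the minima on both sides of it, were optimised at B3LYP-D3(BJ)/def2-SVP in the gas phase. The other levels are single points on those same geometries.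

For somebody who only wants to know what the step costs, the open questions are these. How high is the barrier at the level of the geometries? What does the dispersion term contribute to that number? How many kilocalories separate the answer from that of another level named beside it?

A convention comes before any energy: energies are given in electronic energy at B3LYP-D3(BJ)/def2-SVP in the gas phase, unless something else is named, and a barrier is counted from the separated molecules.

The dispersion term is taken up to begin with: at B3LYP-D3(BJ)/def2-SVP, in electronic energy, the D3(BJ) dispersion term lowers the barrier, counted from the separated molecules, by 9.4 kcal/mol. The next change of level is the one to the second set of single points: going from B3LYP-D3(BJ)/def2-SVP to M06-2X/6-311+G(d,p)//B3LYP-D3(BJ)/def2-SVP, in electronic energy in the gas phase, raises the barrier, counted from the separated molecules, by 4.0 kcal/mol.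

Now the barriers themselves, in that order of levels. The level of the geometries yields a 7.2 kcal/mol barrier in electronic energy above the separated molecules at B3LYP-D3(BJ)/def2-SVP in the gas phase. With the dispersion term left off, the calculation finds a 16.6 kcal/mol barrier in electronic energy above the separated molecules at B3LYP/def2-SVP//B3LYP-D3(BJ)/def2-SVP in the gas phase. The remaining single points come out as an 11.2 kcal/mol barrier in electronic energy above the separated molecules at M06-2X/6-311+G(d,p)//B3LYP-D3(BJ)/def2-SVP in the gas phase.

What does the ring closure give back once both new bonds are made? At the level of the geometries the answer is a -39.4 kcal/mol reaction energy in electronic energy between the separate, relaxed molecules of the two sides at B3LYP-D3(BJ)/def2-SVP in the gas phase. The dispersion-free single points show a -30.7 kcal/mol reaction energy in electronic energy between the separate, relaxed molecules of the two sides at B3LYP/def2-SVP//B3LYP-D3(BJ)/def2-SVP in the gas phase. The third level has a -44.0 kcal/mol reaction energy in electronic energy between the separate, relaxed molecules of the two sides at M06-2X/6-311+G(d,p)//B3LYP-D3(BJ)/def2-SVP in the gas phase.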